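`C[Si](C)(C)O[C@H]1C[C@@H:2]2[N:3]=[N:9][C@@:6]1(C)[N:7]=[N:8]2`

Notes for later. Start at the two bridgehead carbons. C6 carries a methyl group, and its neighbour in the carbon bridge carries the oxygen of a trimethylsilyl ether. C2 carries a hydrogen, and its neighbour in that bridge is a methylene group. The carbon holding the oxygen is bonded to C6 directly and reaches C2 through the methylene group. Three bridges of two atoms each join C2 and C6: the pair N3 and N9, the pair N7 and N8, and the carbon pair just named. N3 is bonded to C2 and N9 to C6; N8 is bonded to C2 and N7 to C6. Each nitrogen pair is drawn with a double bond.

The step as drawn: `C[Si](C)(C)O[C@H]1C[C@@H:2]2[N:3]=[N:9][C@@:6]1(C)[N:7]=[N:8]2>>C[Si](C)(C)O[C@H]1C[CH:2]=[N:3][N:9]=[C:6]1C.[N:8]#[N:7]`. As drawn, from left to right, this step is a retro-Diels-Alder loss of dinitrogen from the bicyclic adduct of an azine and an alkene.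

Read off the drawing, two bonds break, C6-N7 and N8-C2, and N7 with N8 leaves as dinitrogen. The ring left behind has six atoms. C2-N3 rises to a double bond, C6-N9 rises to a double bond, N7-N8 rises to a triple bond, and N3-N9 drops to a single bond. C6 keeps its methyl group, and the silyl ether carbon keeps its oxygen. Still open from the drawing: the height of the climb, and the timing of the two breaking bonds.

Conventions for everything below: barriers are counted from the minimum at the reactant end of the path; unless something else is named they are given in electronic energy, in the gas phase, at B3LYP-D3(BJ)/def2-SVP. For the bonds, the bond orders are of Wiberg's kind, in the IAO basis.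

Now follow C6-N7 and N8-C2 along the path: at 25% of the stretch of the path in which the bonds change the electronic energy at B3LYP-D3(BJ)/def2-SVP in the gas phase is 8.7 kcal/mol above the minimum at the reactant end of the path, with C6-N7 at 1.77 Å (bond order 0.61), N8-C2 at 1.76 Å (0.64). Where does the transition state lie? The transition state comes at 30% of the stretch of the path in which the bonds change. How high does it stand? The calculation finds a barrier of 8.9 kcal/mol in electronic energy above the minimum at the reactant end of the path at B3LYP-D3(BJ)/def2-SVP in the gas phase. Beside it, the computed value is a barrier of 11.8 kcal/mol in electronic energy above the minimum at the reactant end of the path at ωB97M-V/def2-TZVP//B3LYP-D3(BJ)/def2-SVP in the gas phase.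

Do C6-N7 and N8-C2 change together or one after the other? Along the path C6-N7 and N8-C2 change together. How do they stand at the transition state? At the transition state, C6-N7 and N8-C2 are about equally far along. And how much of their change in bond order have the two made there? The two breaking bonds have made 42% of their change in bond order at the transition state, on average: by that measure (under 40% early, over 60% late) it is central; where it lies on the way, in per cent of the stretch, is another measure.

Once more at C6-N7 and N8-C2: at 97% of the stretch of the path in which the bonds change the electronic energy at B3LYP-D3(BJ)/def2-SVP in the gas phase is 20.0 kcal/mol below the minimum at the reactant end of the path, with C6-N7 at 2.42 Å (bond order 0.05), N8-C2 at 2.47 Å (0.05). At 97% of that stretch the path is not yet at its end: the energy there lies 15.2 kcal/mol above the minimum at the product end of the path. In the calculation the step has a reaction energy in electronic energy between the minima at the two ends of the path at B3LYP-D3(BJ)/def2-SVP in the gas phase that comes to -35.2 kcal/mol.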